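`CC(=O)[C:5]#[N+:8][N-:2]C.C1CC1[N:3]=[CH2:9]`

How do these two molecules join in this step, and how high is the climb?

Start with the ring of five atoms in which the bonds change: C5, N8, N2, C9 and N3. The reaction as drawn is `CC(=O)[C:5]#[N+:8][N-:2]C.C1CC1[N:3]=[CH2:9]>>CC(=O)[C:5]1=[N:8][N:2](C)[CH2:9][N:3]1C1CC1`.

The step drawn here, read from left to right, is a 1,3-dipolar cycloaddition of a nitrile imine to an imine.

Partner A is `C[N-:2][N+:8]#[C:5]C(C)=O`, which bears N2, C5 and N8, and partner B is `[CH2:9]=[N:3]C1CC1`, which bears N3 and C9.

Read the drawing atom by atom. C5 carries the acetyl group and is joined to N8 by a triple bond. N8 is joined to N2, which carries a methyl group. On the other molecule, N3 carries the cyclopropyl group and is joined by a double bond to C9, a methylene end. Two bonds form, C5-N3 and N2-C9, and they close the ring. N3-C9 drops to a single bond, and C5-N8 ends as a double bond.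

That leaves several questions open. Which pairing of frontier orbitals has the narrower gap? The gap from the HOMO of partner A to the LUMO of partner B at B3LYP-D3(BJ)/def2-SVP, 6.1 eV, is larger than the gap from the HOMO of partner B to the LUMO of partner A at B3LYP-D3(BJ)/def2-SVP, 5.1 eV.

Next, how far apart are the reacting ends at the saddle point? The forming ring has C5-N3 at 2.12 Å and N2-C9 at 2.73 Å at the transition state. What moves in the mode that crosses the saddle point? The calculation finds a single imaginary frequency of 230i cm-1, and of the stretching of the two forming bonds in the imaginary mode, C5-N3 makes up 89%.

How far has each new bond come? To gauge that, note that the charges are IAO charges and the bond orders are of Wiberg's kind, in the IAO basis, at B3LYP-D3(BJ)/def2-SVP. The saddle point carries a C5-N3 bond order of 0.26 at the transition state and an N2-C9 bond order of 0.08. C5-N3 has made 25% of its change in bond order, and N2-C9 has made 7% of its change in bond order.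

Which of the two new bonds comes on sooner? Along the path C5-N3 changes before N2-C9. Is there an intermediate between the two bond formations? The path runs in two stages through a single transition state, with no minimum between them.

Where does the saddle point lie between the two ends? This is an early transition state.

Now the climb itself. What follows is free energy (harmonic, 1 M) at ωB97M-V/def2-TZVP on geometries from B3LYP-D3(BJ)/def2-SVP in the gas phase wherever nothing else is named, with each barrier counted from the separated molecules. The computed height is a 17.2 kcal/mol barrier in free energy (harmonic, 1 M) above the separated molecules at ωB97M-V/def2-TZVP//B3LYP-D3(BJ)/def2-SVP in the gas phase.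

And where does the step end? It ends at a -47.1 kcal/mol reaction energy in free energy (harmonic, 1 M) between the separate, relaxed molecules of the two sides at ωB97M-V/def2-TZVP//B3LYP-D3(BJ)/def2-SVP in the gas phase.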